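I start with what is drawn. One molecule is `C/[N+:2]([O-:1])=[CH:6]/c1cccc(Cl)c1`. N2 carries a methyl group and a formal positive charge. O1 sits on N2 and carries the formal negative charge. C6 is double-bonded to N2, and it bears one hydrogen and the chlorophenyl ring. The other molecule is `N#CC[C:9]#[CH:7]`. C7 is the terminal carbon of the triple bond and carries only hydrogen. C9 is the inner carbon, and it carries the cyanomethyl group, a methylene with a cyano group on it.

I fix the reacting ends now. The chain from O1 through N2 to C6 has two ends, and the triple bond has two ends. That allows two pairings, and I write both out. One is `C/[N+:2]([O-:1])=[CH:6]/c1cccc(Cl)c1.N#CC[C:9]#[CH:7]>>C[N:2]1[O:1][CH:7]=[C:9](CC#N)[C@H:6]1c1cccc(Cl)c1`. Here C6-C9 forms and O1-C7 forms, and this is the substituted carbon at carbon path. The other is `C/[N+:2]([O-:1])=[CH:6]/c1cccc(Cl)c1.N#CC[C:9]#[CH:7]>>C[N:2]1[O:1][C:9](CC#N)=[CH:7][C@H:6]1c1cccc(Cl)c1`. Here C6-C7 forms and O1-C9 forms, and this is the substituted carbon at oxygen path.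

I check what the two drawings share. Every atom of both molecules stays in the product. O1, N2, C6, C7 and C9 make a ring of five atoms. C6-N2 drops to a single bond. N2 ends neutral, with single bonds to the methyl carbon, O1 and C6. Each ring keeps one double bond, between C7 and C9. The methyl group stays on N2 and the chlorophenyl ring stays on C6. The cyanomethyl group stays on C9 as well. That carbon ends bonded to C6 on one path and to O1 on the other. The fork is settled.

Which pairing should have the lower barrier? The forecaster reasoned that C6 would donate electrons, probably a mistake since a nitrone's nucleophilic end is the oxygen, and that C7 would accept them most readily. The forecaster thought that the substituent on C9 would polarise the triple bond that way. It reasoned that C6 with its aryl group would prefer the bare C7. It reasoned that C9 with its cyanomethyl group would pair with the small oxygen. The forecaster judged that the saturated linker would be too weak to invert that polarisation. The forecaster expected that the substituted carbon at oxygen path would have the lower barrier.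

Now the energies. Unless the sentence names something else, read every energy as electronic energy at ωB97M-V/def2-TZVP on geometries from B3LYP-D3(BJ)/def2-SVP in the gas phase and every barrier as measured from the separated molecules. On the two barriers, the blind forecast that the substituted carbon at oxygen path would have the lower barrier does not hold: the barrier in electronic energy above the separated molecules at ωB97M-V/def2-TZVP//B3LYP-D3(BJ)/def2-SVP in the gas phase on the substituted carbon at carbon path, 12.2 kcal/mol, and that on the substituted carbon at oxygen path, 12.1 kcal/mol, are about the same.

I want the gap itself. For that gap, the barrier in electronic energy above the separated molecules at ωB97M-V/def2-TZVP//B3LYP-D3(BJ)/def2-SVP in the gas phase of the substituted carbon at oxygen path and that of the substituted carbon at carbon path lie 0.1 kcal/mol apart, which counts as about the same. I commit to this reading. The substituted carbon at oxygen path and the substituted carbon at carbon path lie too close to name a winner.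

Do the products tell the two apart? For the two rings, the reaction energy in electronic energy between the separate, relaxed molecules of the two sides at ωB97M-V/def2-TZVP//B3LYP-D3(BJ)/def2-SVP in the gas phase on the substituted carbon at carbon path, -50.5 kcal/mol, and that on the substituted carbon at oxygen path, -50.9 kcal/mol, are about the same.

I go back to the saddle points. Before I read any charge, I fix one convention: the charges are IAO charges and the bond orders are of Wiberg's kind, in the IAO basis, at B3LYP-D3(BJ)/def2-SVP. Where do the saddle points stand along their paths? The transition state is early in both paths. I ask next what the two share at that point. The two paths are about the same in the mean share of their change in bond order that the two forming bonds have made, the charge on C6 and the synchronicity, all at the transition state. For the two forming bonds of the path that pairs C6 with C9, O1-C7 and C6-C9 are about equally far along at the transition state of the substituted carbon at carbon path.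

What differs, then? I turn to the atoms that take part in the forming bonds. On the oxygen, the charge on O1 at the transition state of the substituted carbon at carbon path, -0.40 e, is more positive than that at the transition state of the substituted carbon at oxygen path, -0.43 e.

Next come the two alkyne carbons. The substituted carbon at carbon path has a charge of -0.11 e on C9 at the transition state of the substituted carbon at carbon path beside a charge of -0.13 e on C7. The substituted carbon at oxygen path has a charge of -0.26 e on C7 at the transition state of the substituted carbon at oxygen path beside a charge of 0.03 e on C9.

I end on a second pair of barrier numbers. Here the barrier in electronic energy above the separated molecules at B3LYP-D3(BJ)/def2-SVP in the gas phase on the substituted carbon at carbon path, 7.9 kcal/mol, and that on the substituted carbon at oxygen path, 8.2 kcal/mol, are about the same.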